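How high is the barrier of the step `[BH3-:8][NH3+:7].FC(F)(F)c1ccc([C:3](C(F)(F)F)=[O:1])cc1>>[BH2:8][NH2:7].FC(F)(F)c1ccc([C@@H:3](C(F)(F)F)[OH:1])cc1`, and what does its transition state look like?

The forecaster reasoned that the trifluoromethyl group on C3 should make that carbon a much better hydride acceptor than the carbon of an ordinary aryl ketone. It reasoned that the second trifluoromethyl group on the ring should do the same more weakly.

The step drawn here, read from left to right, is a transfer of two hydrogens from an amine borane to a carbonyl group. Partner A is `[BH3-:8][NH3+:7]`, which bears N7, H7, B8 and H8, and partner B is `[O:1]=[C:3](c1ccc(C(F)(F)F)cc1)C(F)(F)F`, which bears O1 and C3.

As drawn, N7 carries a positive formal charge and B8 a negative one, and these two atoms are joined directly. H7 is bonded to N7 and H8 to B8. On the other molecule, C3 bears O1 by a double bond, along with a trifluoromethyl group and an aryl ring, and that ring has its own trifluoromethyl group opposite C3. Two bonds form, H7-O1 and H8-C3, and two break, H7-N7 and B8-H8. C3-O1 drops to a single bond, and C3 ends as a stereocentre carrying the former H8 and a hydroxyl group.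

The forecaster argued that the electron-poor carbonyl oxygen should be a somewhat weaker proton acceptor, so the proton transfer should trail the hydride transfer. It expected B8-H8 to be strongly stretched at the transition state and H8-C3 to be well on its way. H7-N7 should be only slightly elongated there, with H7-O1 still long. The forecaster thought that negative charge developing on O1 should be what triggers delivery of the proton. The forecaster reasoned that a highly activated carbonyl group and a donor ready to give up its hydride should ease the climb from the complex. The forecaster judged that the energy released should pull the transition state toward the reactant side, and that the advanced hydride transfer should balance this pull, for a central saddle point overall.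

Now the calculation. The saddle point on this path has a single imaginary frequency of 558i cm-1. Of the stretching of the four forming and breaking bonds in the imaginary mode, H8-C3 makes up 57%. Of the stretching of the four forming and breaking bonds in the imaginary mode, H7-N7 makes up 7%.

The distances start at carbon. The new bond there settles at H8-C3 measuring 1.11 Å at the product end of the path, and the optimised saddle point has H8-C3 measuring 1.43 Å at the transition state. The forecast of 1.45 Å for H8-C3 came out 0.02 Å too long, which counts as a hit.

On the nitrogen side the path opens with H7-N7 measuring 1.03 Å at the reactant end of the path and goes on to H7-N7 measuring 1.11 Å at the transition state. The forecast of 1.15 Å for H7-N7 came out 0.04 Å too long, which counts as a hit.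

At boron the start is B8-H8 measuring 1.23 Å at the reactant end of the path, and the saddle point has B8-H8 measuring 1.35 Å at the transition state. The oxygen side shows H7-O1 measuring 1.46 Å, with H7-O1 measuring 0.97 Å at the product end of the path.

How far has each bond come? By bond order is meant the Wiberg bond order in the IAO basis, by charge the IAO charge, at B3LYP-D3(BJ)/def2-SVP. At the transition state the two bonds to H8 carry a bond order of 0.37 for H8-C3 at the transition state and a bond order of 0.54 for B8-H8. The two bonds to H7 carry a bond order of 0.23 for H7-O1 and a bond order of 0.66 for H7-N7. The two bonds between heavy atoms carry a bond order of 1.42 for C3-O1 and a bond order of 0.89 for B8-N7. Counted as progress, H8-C3 stands at 40% of its change in bond order, while B8-H8 stands at 44% of its change in bond order. On the hydrogen H7, H7-O1 stands at 24% of its change in bond order, and H7-N7 stands at 23% of its change in bond order. Along the path the bonds change in one stage. On average the four forming and breaking bonds stand at 33% of their change in bond order at the transition state, with a synchronicity of 0.81 at the transition state. The blind forecast that the transition state would be central does not hold: the saddle point is early.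

Charge moves between the partners as well: partner A has given up 0.30 e of charge at the transition state, and partner B has taken up 0.30 e of charge at the transition state. Boron starts from a charge of -0.34 e on B8 at the reactant end of the path and stands at a charge of -0.16 e on B8 at the transition state.

The energy comes next. What follows is electronic energy at ωB97M-V/def2-TZVP on geometries from B3LYP-D3(BJ)/def2-SVP in the gas phase wherever nothing else is named, with each barrier counted from the complex of the two partners. Bringing the partners to their saddle-point shapes costs energy, and the electronic distortion energy of partner A at B3LYP-D3(BJ)/def2-SVP in the gas phase, 15.1 kcal/mol, and that of partner B, 14.2 kcal/mol, are about the same. Against this stands an electronic interaction energy of -34.1 kcal/mol between the two distorted partners at the transition state at B3LYP-D3(BJ)/def2-SVP in the gas phase. The step as a whole comes with a reaction energy of -24.5 kcal/mol in electronic energy between the minima at the two ends of the path at ωB97M-V/def2-TZVP//B3LYP-D3(BJ)/def2-SVP in the gas phase. What remains is the climb itself, and the calculation gives a barrier of 9.7 kcal/mol in electronic energy above the complex of the two partners at ωB97M-V/def2-TZVP//B3LYP-D3(BJ)/def2-SVP in the gas phase. The blind forecast of 15.0 kcal/mol for the barrier in electronic energy above the complex of the two partners at ωB97M-V/def2-TZVP//B3LYP-D3(BJ)/def2-SVP in the gas phase came out 5.3 kcal/mol too high.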